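`O=[S@:9]1[CH2:4][CH:1]=[CH:7][C@@H:5](c2ccc(Br)cc2)[O:2]1`

Exam question: how high is the barrier of the step below at each level of theory available for it, and how far does each number stand from the one at the level of the geometry?

The answer starts with the groups on the reacting atoms. S9, C4, C1, C7, C5 and O2 close one ring. S9 carries a doubly bonded oxygen outside this ring and is bonded to O2 inside it. Its other ring neighbour, C4, is a methylene group. C5, the neighbour of O2, carries a bromophenyl group and one hydrogen, and C1-C7 is the double bond of the ring.

The step as drawn is `O=[S@:9]1[CH2:4][CH:1]=[CH:7][C@@H:5](c2ccc(Br)cc2)[O:2]1>>O=[S:9]=[O:2].Brc1ccc(/[CH:5]=[CH:7]\[CH:1]=[CH2:4])cc1`.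

The step drawn here, read from left to right, is a retro-hetero-Diels-Alder loss of sulfur dioxide from a sultine to a diene.

Two bonds break, C4-S9 and C5-O2. C4-C1 and C7-C5 each rise to a double bond, C1-C7 drops to a single bond, and O2-S9 rises to a double bond as sulfur dioxide leaves. At the saddle point the reacting atoms form a ring of six atoms, and the transition state is exo.

The saddle point and the minima on both sides were optimised at B3LYP-D3(BJ)/def2-SVP, and every other level is a single point on those geometries. What barrier does each level give for this one saddle point? What reaction energy does each level give? How far does each barrier stand from the one at the geometry's own level?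

For the energies that now come, the level is B3LYP-D3(BJ)/def2-SVP in the gas phase and the energies are given in electronic energy, unless something else is named; a barrier is counted from the reactant at its lowest located minimum. The starting point is a barrier in electronic energy above the reactant at its lowest located minimum at B3LYP-D3(BJ)/def2-SVP in the gas phase that comes to 20.9 kcal/mol. The first single point, on the same basis set, gives a barrier in electronic energy above the reactant at its lowest located minimum at B3LYP/def2-SVP//B3LYP-D3(BJ)/def2-SVP in the gas phase that comes to 22.9 kcal/mol. Another functional on that basis set brings a barrier in electronic energy above the reactant at its lowest located minimum at PBE0-D3(BJ)/def2-SVP//B3LYP-D3(BJ)/def2-SVP in the gas phase that comes to 26.6 kcal/mol. The same functional on the second basis set brings a barrier in electronic energy above the reactant at its lowest located minimum at PBE0-D3(BJ)/def2-TZVP//B3LYP-D3(BJ)/def2-SVP in the gas phase that comes to 23.1 kcal/mol. The final level in the series yields a barrier in electronic energy above the reactant at its lowest located minimum at ωB97M-V/def2-TZVP//B3LYP-D3(BJ)/def2-SVP in the gas phase that comes to 27.4 kcal/mol.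

Now the two sides of the step, level by level in the same order. The geometry's own level has a reaction energy of 13.1 kcal/mol in electronic energy between the separate, relaxed molecules of the two sides at B3LYP-D3(BJ)/def2-SVP in the gas phase. The first single point has a reaction energy of 5.4 kcal/mol in electronic energy between the separate, relaxed molecules of the two sides at B3LYP/def2-SVP//B3LYP-D3(BJ)/def2-SVP in the gas phase. The next two levels have a reaction energy of 20.2 kcal/mol in electronic energy between the separate, relaxed molecules of the two sides at PBE0-D3(BJ)/def2-SVP//B3LYP-D3(BJ)/def2-SVP in the gas phase and a reaction energy of 10.4 kcal/mol in electronic energy between the separate, relaxed molecules of the two sides at PBE0-D3(BJ)/def2-TZVP//B3LYP-D3(BJ)/def2-SVP in the gas phase. The final level has a reaction energy of 7.8 kcal/mol in electronic energy between the separate, relaxed molecules of the two sides at ωB97M-V/def2-TZVP//B3LYP-D3(BJ)/def2-SVP in the gas phase.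

What remains is the distance of each barrier from the geometry's own level, and the dispersion term comes first. At B3LYP-D3(BJ)/def2-SVP, in electronic energy, the D3(BJ) dispersion term lowers the barrier, counted from the reactant at its lowest located minimum, by 2.1 kcal/mol. On the same basis set, going from B3LYP-D3(BJ)/def2-SVP to PBE0-D3(BJ)/def2-SVP//B3LYP-D3(BJ)/def2-SVP, in electronic energy in the gas phase, raises the barrier, counted from the reactant at its lowest located minimum, by 5.7 kcal/mol. With the second basis set, going from B3LYP-D3(BJ)/def2-SVP to PBE0-D3(BJ)/def2-TZVP//B3LYP-D3(BJ)/def2-SVP, in electronic energy in the gas phase, raises the barrier, counted from the reactant at its lowest located minimum, by 2.3 kcal/mol. For the final level of the series, going from B3LYP-D3(BJ)/def2-SVP to ωB97M-V/def2-TZVP//B3LYP-D3(BJ)/def2-SVP, in electronic energy in the gas phase, raises the barrier, counted from the reactant at its lowest located minimum, by 6.5 kcal/mol.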